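What has to be made and broken in `C/[CH:7]=[N+:9](/C)[O-:4].C1COC(C[C:3]#[CH:5])O1>>C[C@H:7]1[N:9](C)[O:4][CH:5]=[C:3]1CC1OCCO1`? Two bonds form, C7-C3 and O4-C5. C7-N9 drops to a single bond, and C3-C5, drawn triple on the left, is drawn double on the right. The atoms C7, N9 and O4 come from the first molecule, C3 and C5 from the second, and in the product these five stand in one ring. As drawn, from left to right, this step is a 1,3-dipolar cycloaddition of a nitrone to an alkyne.

What has to be known before any barrier for this step can be read? Its level, to begin with. At the saddle point the reacting atoms form a ring of five atoms, and that saddle point and the minima on both sides were optimised at B3LYP-D3(BJ)/def2-SVP. Every other level here is a single point on those geometries. What follows is electronic energy at B3LYP-D3(BJ)/def2-SVP in the gas phase, with each barrier counted from the separated molecules, wherever nothing else is named.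

How much does the barrier depend on the level? The first level to ask about shares its basis set with the level of the geometry. Set against B3LYP-D3(BJ)/def2-SVP, B3LYP/def2-SVP//B3LYP-D3(BJ)/def2-SVP raises the barrier, counted from the separated molecules, by 8.7 kcal/mol; both barriers are in electronic energy in the gas phase. The next level keeps that functional and takes another basis set. Set against B3LYP-D3(BJ)/def2-SVP, B3LYP/6-31G(d)//B3LYP-D3(BJ)/def2-SVP raises the barrier, counted from the separated molecules, by 8.3 kcal/mol (this shift includes the effect of dropping the dispersion correction); both barriers are in electronic energy in the gas phase. What of a level that differs in both functional and basis set? Set against B3LYP-D3(BJ)/def2-SVP, ωB97X-D/6-311+G(d,p)//B3LYP-D3(BJ)/def2-SVP raises the barrier, counted from the separated molecules, by 6.9 kcal/mol; both barriers are in electronic energy in the gas phase.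

Those are differences, and a careful reader asks for the barriers themselves. The level of the geometry assigns a barrier of 9.4 kcal/mol above the separated molecules, in electronic energy at B3LYP-D3(BJ)/def2-SVP in the gas phase. In the same order, the calculation arrives at a barrier of 18.1 kcal/mol above the separated molecules, in electronic energy at B3LYP/def2-SVP//B3LYP-D3(BJ)/def2-SVP in the gas phase. Next comes a barrier of 17.7 kcal/mol above the separated molecules, in electronic energy at B3LYP/6-31G(d)//B3LYP-D3(BJ)/def2-SVP in the gas phase. One further level stands beside these, and its name has to be read with its number. It brings a barrier of 8.3 kcal/mol above the separated molecules, in electronic energy at PBE0-D3(BJ)/def2-SVP//B3LYP-D3(BJ)/def2-SVP in the gas phase. The sequence of barriers closes with a barrier of 16.3 kcal/mol above the separated molecules, in electronic energy at ωB97X-D/6-311+G(d,p)//B3LYP-D3(BJ)/def2-SVP in the gas phase.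

One question remains: what separates the two sides of the step once the ring stands? The level of the geometry assigns a -49.6 kcal/mol reaction energy between the separate, relaxed molecules of the two sides, in electronic energy at B3LYP-D3(BJ)/def2-SVP in the gas phase. Next comes a -41.4 kcal/mol reaction energy between the separate, relaxed molecules of the two sides, in electronic energy at B3LYP/def2-SVP//B3LYP-D3(BJ)/def2-SVP in the gas phase. Then there is a -43.1 kcal/mol reaction energy between the separate, relaxed molecules of the two sides, in electronic energy at B3LYP/6-31G(d)//B3LYP-D3(BJ)/def2-SVP in the gas phase. The calculation continues with a -56.5 kcal/mol reaction energy between the separate, relaxed molecules of the two sides, in electronic energy at PBE0-D3(BJ)/def2-SVP//B3LYP-D3(BJ)/def2-SVP in the gas phase. The sequence closes with a -47.6 kcal/mol reaction energy between the separate, relaxed molecules of the two sides, in electronic energy at ωB97X-D/6-311+G(d,p)//B3LYP-D3(BJ)/def2-SVP in the gas phase.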